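Study note on one step: `c1(n(-c2c(cc(Cn3nc(-c4ccc(cc4)C(F)(F)F)oc3=O)c(OC[CH:3]=[CH2:5])[c:9]2)Cl)cc[nH]1)=S>>n1(Cc2cc(c([c:9]3[C@H:3]([CH2:5])COc32)-n2cc[nH]c2=S)Cl)nc(-c2ccc(cc2)C(F)(F)F)oc1=O`

Bonds come first. C3-C9 forms, and no bond breaks as drawn. C5-C3 becomes a single bond. In kind, the step is an attack of an aryl radical on an allyl group that makes a five-membered ring.

Now the surroundings of the reacting atoms. C9 is the ring carbon with the open valence. One of its ring neighbours bears the ether oxygen, and the other bears a nitrogen of the sulfur-carrying heterocycle. C3 is the inner alkene carbon, joined through one methylene to that ether oxygen. C5 is the terminal carbon of the allyl group. In the product, C5 stands outside the new ring as a methylene with the unpaired electron. The rest of the arene carries a chlorine and a methylene bonded to the second heterocycle, the one with the trifluoromethyl-substituted phenyl group.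

What is open? How close do C3 and C9 come at the saddle point? How much does C5-C3 stretch there? How large is the barrier, and how far down does the product lie?

The computed structure shows C3-C9 measuring 2.39 Å at the transition state, against C3-C9 measuring 1.52 Å at the path's end. For the alkene bond, the calculation gives a C5-C3 separation of 1.32 Å in the path's first minimum, then C5-C3 measuring 1.34 Å in the transition state, then C5-C3 measuring 1.49 Å in the path's last minimum.

Now the energies: the zero is the starting minimum, with gas-phase electronic energy. Behind energies and coordinates stands OrbMol v2, which is a neural network potential.

This ring closure has a barrier of 8.6 kcal/mol. For the whole step, the calculation arrives at a reaction energy that comes to -29.3 kcal/mol from the first minimum to the last. The path was traced from one starting conformer. The potential imitates ωB97M-V with def2-TZVPD.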